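What does this sulfur-containing ring do in this step, and how high is the climb?

Good question, and we can take it slowly. Look first at the groups on the reacting atoms in the drawn step, `O=[S@@:8]1[CH2:1][C:3](c2ccccc2Cl)=[CH:6][CH2:2][O:7]1>>O=[S:8]=[O:7].Clc1ccccc1[C:3](=[CH2:1])[CH:6]=[CH2:2]`. The ring has six members: S8, C1, C3, C6, C2 and O7. S8 carries a double-bonded oxygen outside the ring and is joined to C1 and O7. C1 and C2 are both methylene carbons, and O7 is joined to C2. C3 bears the ortho-chlorophenyl group and is double-bonded to C6. On the right of the arrow, C1-S8 and C2-O7 are gone, so those two bonds have to break. The drawing also shows C3-C6 dropping to a single bond, while C1-C3 and C6-C2 rise to double bonds. O7-S8 rises to a double bond as well.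

The step drawn here, read from left to right, is a retro-hetero-Diels-Alder loss of sulfur dioxide from a sultine to a diene.

Now think as a forecaster would, from the structures alone. The forecaster reasoned that C1-S8 was long and weak. It reasoned that C1 stood beside the aryl-bearing C3, and, mistakenly, that the allylic character developing over C1, C3 and C6 would spread into the aryl ring; in fact C3 is the middle carbon of that allyl unit, and an allylic charge or radical does not spread into a group there. On the forecaster's reasoning, C1-S8 should be further along at the transition state than C2-O7. The forecaster judged C2-O7 to be shorter and stiffer. Both bonds would be clearly stretched at the saddle point, the carbon-sulfur bond by the greater distance. The forecaster argued that the aryl group conjugated with the emerging diene would lower the barrier. It expected the entropy gain of fragmentation to help as well.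

Let us turn to the calculation, beginning with the resting ring, which has a C1-S8 distance of 1.85 Å at the reactant end of the path and a C2-O7 distance of 1.43 Å. The optimised saddle point has 2.22 Å for C1-S8 and 2.00 Å for C2-O7 at the transition state. The guess that the carbon-sulfur bond would stretch by the greater distance did not hold, as C2-O7 has lengthened more. The forecast of 2.50 Å for C1-S8 was 0.28 Å too long. For the carbon-oxygen bond, the forecast of 2.05 Å for C2-O7 was 0.05 Å too long, which counts as a hit.

How far has each bond come? Charges are IAO charges and bond orders are Wiberg bond orders in the IAO basis, at B3LYP-D3(BJ)/def2-SVP. C1-S8 stands at 52% of its change in bond order at the transition state, and C2-O7 stands at 62% of its change in bond order. The blind forecast that C1-S8 would be further along than C2-O7 at the transition state has the numbers leaning against it: they put C2-O7 ahead, though not by enough on every measure for a firm call. The two breaking bonds have made 57% of their change in bond order on average at the transition state, and the transition state is central. The carbon framework at that point has C1-C3 with a bond order of 1.32 at the transition state, C6-C2 with a bond order of 1.44 and C3-C6 with a bond order of 1.40. Along the path the bonds change in one stage.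

That brings us to the climb itself. Unless something else is named, an energy here is a free energy (harmonic, 1 M) at ωB97M-V/def2-TZVP on geometries from B3LYP-D3(BJ)/def2-SVP in the gas phase, and a barrier is counted from the reactant at its lowest located minimum. The calculation arrives at a 22.9 kcal/mol barrier in free energy (harmonic, 1 M) above the reactant at its lowest located minimum at ωB97M-V/def2-TZVP//B3LYP-D3(BJ)/def2-SVP in the gas phase. On the height of the climb, the blind forecast of 22.0 kcal/mol for the barrier in free energy (harmonic, 1 M) above the reactant at its lowest located minimum at ωB97M-V/def2-TZVP//B3LYP-D3(BJ)/def2-SVP in the gas phase was 0.9 kcal/mol too low, which counts as a hit.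

And where does the step end? It closes with a reaction energy of -4.4 kcal/mol in free energy (harmonic, 1 M) between the separate, relaxed molecules of the two sides at ωB97M-V/def2-TZVP//B3LYP-D3(BJ)/def2-SVP in the gas phase.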